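`C[C:5]([CH3:8])=[CH:4][CH-:7][N+:10]#[C:1]C(F)(F)F>>C[C:5](=[CH2:8])/[CH:4]=[CH:7]\[N:10]=[CH:1]\C(F)(F)F`

`C[C:5]([CH3:8])=[CH:4][CH-:7][N+:10]#[C:1]C#N>>C[C:5](=[CH2:8])/[CH:4]=[CH:7]\[N:10]=[CH:1]\C#N`

The pair shown is made of two reactions of a single class: each time, from left to right as drawn, a [1,6] shift of hydrogen from a methyl group, cis to the dipole on the far carbon of the vinyl group, to the nitrile carbon of a C-vinyl nitrile ylide, giving a 2-azatriene.

The trifluoromethyl member and the cyano member share a chain of six atoms, C8, C5, C4, C7, N10 and C1, and the same bond changes along it. On the left-hand side of each stands the ylide: C5 carries two methyl groups, one of them C8, and a double bond to C4; C7 bears the formal negative charge and N10 the formal positive charge; C1 is the nitrile carbon, triple-bonded to nitrogen. On the right-hand side of each stands the neutral azatriene, with no formal charges. H8-C1 forms, and H8-C8 breaks. C8-C5 rises to a double bond, C4-C7 rises to a double bond, and C5-C4 drops to a single bond. The triple bond at the nitrile carbon is drawn as a double bond on the right-hand side. One group differs between the two reactions: the trifluoromethyl group in the one member, the cyano group in the other. On both sides this group is bonded directly to C1, an atom of the new bond H8-C1, at the opposite end of the chain from C8.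

What is compared throughout is the electronic reaction energy at B3LYP-D3(BJ)/def2-SVP; reactants and products keep their gas-phase structures, and the solvent model is applied to these in a single-point calculation; either member's reaction energy is a difference between the reactant and the product, each at its lowest located minimum: right-hand side less left-hand side; lower means further towards the negative; at 1.0 kcal/mol or less apart, two reaction energies are too close to call.

The reaction energies in the gas phase are -22.6 kcal/mol (the trifluoromethyl member) and -21.4 kcal/mol (the cyano member); the difference comes to 1.2 kcal/mol, and the lower value belongs to the trifluoromethyl member.

In a conductor-like polarizable continuum model of toluene the trifluoromethyl member shows a reaction energy of -22.0 kcal/mol, the cyano member one of -21.3 kcal/mol; the two differ by 0.7 kcal/mol: too close to call.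

The difference, the cyano member's reaction energy less the trifluoromethyl member's, is itself a reaction energy: that of a formal exchange, the cyano member's reaction run forwards and the trifluoromethyl member's run backwards.

On going from the gas phase to the conductor-like model of toluene the reaction energy of the trifluoromethyl member shifts by +0.6 kcal/mol, the one of the cyano member by +0.1 kcal/mol; the difference between the two changes by 0.5 kcal/mol, from +1.2 kcal/mol to +0.7 kcal/mol.

Within the class (123 counted pairs from 113 reactions), this change of medium shifts a reaction energy by 0.2 kcal/mol and the difference within a pair by 0.2 kcal/mol, median sizes; in eight pairs out of ten the difference changes by at most 0.3 kcal/mol; for the 88 pairs that can be ranked in the gas phase, the ranking in the conductor-like model of toluene is the same in 82, reversed in none and too close to call in 6; this pair is one of the pairs counted for the class.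

If a further pair from the class is to be judged, estimate the difference in the conductor-like model of toluene by the one in the gas phase; eight times out of ten the two lie within 0.3 kcal/mol; of the 88 ranked pairs the ranking survives in 82; single reaction energies are shifted no more than differences in this class: 0.2 kcal/mol against 0.2 kcal/mol in the median; agreement between the two settings is counted; the accuracy of the continuum model is a separate matter.

In this pair the difference changes by 0.5 kcal/mol, outside the rule's 0.3 kcal/mol; and a ranking is possible in the gas phase (the trifluoromethyl member lower) but not in the conductor-like model of toluene.

How often such an estimate holds was counted on some computed cases of the class; for further cases it may hold less often.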